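`N#CC[N:8]=[N+:3]=[N-:2].c1coc(C[C:9]#[CH:1])n1`

The azide nitrogen N8 carries a methylene bearing a cyano group, the alkyne carbon C9 carries a methylene bearing an oxazole ring, and the terminal carbon C1 carries a hydrogen. The step is drawn as `N#CC[N:8]=[N+:3]=[N-:2].c1coc(C[C:9]#[CH:1])n1>>N#CC[n:8]1[n:3][n:2][cH:1][c:9]1Cc1ncco1`. N8-C9 and N2-C1 are the new bonds. The product holds a five-membered triazole ring. As drawn, from left to right, this step is a 1,3-dipolar cycloaddition of an azide to an alkyne.

The forecaster reasoned that each methylene would insulate its group from the reacting atoms. The cyano group should trim the barrier a little. The triple bond should behave like that of an unactivated terminal alkyne. The forecaster argued that bending both linear partners toward the ring geometry would cost energy. The interaction gained at the transition state should be small. For the energy of the whole step, the forecaster reasoned that two pi bonds would be traded for two sigma bonds. The new triazole ring was expected to release further energy.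

The setting, unless another is named: electronic energy, ωB97M-V/def2-TZVP//B3LYP-D3(BJ)/def2-SVP, the gas phase, with a barrier measured from the separated molecules. The climb to the saddle point comes out as a barrier of 15.4 kcal/mol above the separated molecules, in electronic energy at ωB97M-V/def2-TZVP//B3LYP-D3(BJ)/def2-SVP in the gas phase. The blind forecast of 26.0 kcal/mol for the barrier in electronic energy above the separated molecules at ωB97M-V/def2-TZVP//B3LYP-D3(BJ)/def2-SVP in the gas phase was 10.6 kcal/mol too high.

This electronic value is the first rung of a ladder. The next rung holds a barrier of 16.5 kcal/mol above the separated molecules, in electronic energy with zero-point energy at ωB97M-V/def2-TZVP//B3LYP-D3(BJ)/def2-SVP in the gas phase. One rung on stands a barrier of 16.0 kcal/mol above the separated molecules, in enthalpy at ωB97M-V/def2-TZVP//B3LYP-D3(BJ)/def2-SVP in the gas phase. Beyond it lies a barrier of 29.5 kcal/mol above the separated molecules, in free energy (harmonic, 1 atm) at ωB97M-V/def2-TZVP//B3LYP-D3(BJ)/def2-SVP in the gas phase. The treatment of low modes after Grimme gives each vibration an entropy between that of a harmonic oscillator and that of a free rotor, closer to the rotor the softer the vibration, while zero-point energy and enthalpy stay harmonic. That treatment gives a barrier of 30.2 kcal/mol above the separated molecules, in free energy (low modes after Grimme, 1 atm) at ωB97M-V/def2-TZVP//B3LYP-D3(BJ)/def2-SVP in the gas phase. The standard state is the last variable on this ladder: the harmonic treatment gives a barrier of 27.6 kcal/mol above the separated molecules, in free energy (harmonic, 1 M) at ωB97M-V/def2-TZVP//B3LYP-D3(BJ)/def2-SVP in the gas phase, and the treatment after Grimme gives a barrier of 28.4 kcal/mol above the separated molecules, in free energy (low modes after Grimme, 1 M) at ωB97M-V/def2-TZVP//B3LYP-D3(BJ)/def2-SVP in the gas phase.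

Up to here every count has started at the separated molecules. The other zero is the complex, where the calculation finds a barrier of 22.6 kcal/mol above the complex of the two partners, in electronic energy at ωB97M-V/def2-TZVP//B3LYP-D3(BJ)/def2-SVP in the gas phase. That zero also yields a barrier of 24.3 kcal/mol above the complex of the two partners, in free energy (low modes after Grimme, 1 M) at ωB97M-V/def2-TZVP//B3LYP-D3(BJ)/def2-SVP in the gas phase. The distance between the two zeros can also be read at the level of the geometries. Counted from the complex of the two partners the barrier in electronic energy at B3LYP-D3(BJ)/def2-SVP in the gas phase is 9.7 kcal/mol higher than counted from the separated molecules. One caution: in a basis of this size each partner borrows the other's basis functions once the two are close, which lowers the complex and the transition state by a few kcal/mol against the separated molecules (basis-set superposition).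

The last question is where the step leads. The path spans a reaction energy that comes to -70.4 kcal/mol between the minima at the two ends of the path, in electronic energy at ωB97M-V/def2-TZVP//B3LYP-D3(BJ)/def2-SVP in the gas phase. The geometry level gives a reaction energy that comes to -69.9 kcal/mol between the minima at the two ends of the path, in electronic energy at B3LYP-D3(BJ)/def2-SVP in the gas phase. The two sides show a reaction energy that comes to -77.6 kcal/mol between the separate, relaxed molecules of the two sides, in electronic energy at ωB97M-V/def2-TZVP//B3LYP-D3(BJ)/def2-SVP in the gas phase. The blind forecast of -60.0 kcal/mol for the reaction energy in electronic energy between the separate, relaxed molecules of the two sides at ωB97M-V/def2-TZVP//B3LYP-D3(BJ)/def2-SVP in the gas phase was 17.6 kcal/mol too high.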